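What barrier does each level of theory give for the saddle point of the step `CC(C)/[N:6]=[C:3](\C)[N-:8][N+:4]#[C:7]C1OCCO1>>CC(C)[n:6]1[c:3](C)[n:8][n:4][c:7]1C1OCCO1`?

One bond has to be made, C7-N6, and the drawing shows no bond that breaks. C7 is the carbon of a triple bond to N4, and it carries the dioxolane ring. N6 is double-bonded to C3 and carries the isopropyl group, while C3 carries the methyl group. N4 bears the positive formal charge, and N8, which stands between N4 and C3, bears the negative one. The atoms C7, N4, N8, C3 and N6 form an open chain, so the new bond ties them into a five-membered ring, and the product as drawn has no formal charges. C7-N4 and C3-N6, drawn triple and double on the left, are ring bonds on the right, and so is N8-C3, drawn single on the left.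

The step drawn here, read from left to right, is a ring closure of an N-imidoyl nitrile imine to a 4H-1,2,4-triazole.

The saddle point and the minima on both sides were optimised at B3LYP-D3(BJ)/def2-SVP, in the gas phase, and every other level is a single point on those geometries. What does the dispersion term do to the barrier of this saddle point? What does a change of basis set do, with the functional kept? What does the change to a different functional and basis set do? And how high is the barrier at each level?

For the energies, unless something else is named, barriers are counted from the reactant at its lowest located minimum and given in electronic energy, in the gas phase, at B3LYP-D3(BJ)/def2-SVP.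

Start with the dispersion term: at B3LYP-D3(BJ)/def2-SVP, in electronic energy, the D3(BJ) dispersion term moves the barrier, counted from the reactant at its lowest located minimum, by 0.9 kcal/mol: the two values count as about the same. Next, in electronic energy in the gas phase, the change from B3LYP-D3(BJ)/def2-SVP to B3LYP-D3(BJ)/def2-TZVP//B3LYP-D3(BJ)/def2-SVP moves the barrier, counted from the reactant at its lowest located minimum, by 0.1 kcal/mol: the two values count as about the same. For the remaining level, in electronic energy in the gas phase, the change from B3LYP-D3(BJ)/def2-SVP to M06-2X/6-31G(d)//B3LYP-D3(BJ)/def2-SVP moves the barrier, counted from the reactant at its lowest located minimum, by 0.9 kcal/mol: the two values count as about the same.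

Now the barriers themselves. The step has a barrier of 7.0 kcal/mol in electronic energy above the reactant at its lowest located minimum at B3LYP-D3(BJ)/def2-SVP in the gas phase. The same saddle point shows a barrier of 7.9 kcal/mol in electronic energy above the reactant at its lowest located minimum at B3LYP/def2-SVP//B3LYP-D3(BJ)/def2-SVP in the gas phase. Next in line stands a barrier of 6.9 kcal/mol in electronic energy above the reactant at its lowest located minimum at B3LYP-D3(BJ)/def2-TZVP//B3LYP-D3(BJ)/def2-SVP in the gas phase. The series closes with a barrier of 7.9 kcal/mol in electronic energy above the reactant at its lowest located minimum at M06-2X/6-31G(d)//B3LYP-D3(BJ)/def2-SVP in the gas phase.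

Now the reaction energies, in the same order of levels. The two ends of the step show a reaction energy that comes to -56.5 kcal/mol in electronic energy between the reactant and the product, each at its lowest located minimum at B3LYP-D3(BJ)/def2-SVP in the gas phase. The calculation then arrives at a reaction energy that comes to -55.0 kcal/mol in electronic energy between the reactant and the product, each at its lowest located minimum at B3LYP/def2-SVP//B3LYP-D3(BJ)/def2-SVP in the gas phase. Next in line stands a reaction energy that comes to -54.4 kcal/mol in electronic energy between the reactant and the product, each at its lowest located minimum at B3LYP-D3(BJ)/def2-TZVP//B3LYP-D3(BJ)/def2-SVP in the gas phase. The series closes with a reaction energy that comes to -63.4 kcal/mol in electronic energy between the reactant and the product, each at its lowest located minimum at M06-2X/6-31G(d)//B3LYP-D3(BJ)/def2-SVP in the gas phase. Outside that comparison, for steps of this kind the more reliable ωB97M-V/def2-TZVP puts the reaction energy about 9 kcal/mol lower than B3LYP-D3(BJ)/def2-TZVP does, which would make it about -63 kcal/mol for this step.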